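`COC(=O)C[N:9]=[N+:3]=[N-:8].c1cc([C:5]#[CH:2])ccn1`

The bonds to be made run from N9 and N8 of `COC(=O)C[N:9]=[N+:3]=[N-:8]` to C2 and C5 of `c1cc([C:5]#[CH:2])ccn1`. N9 carries the methylene end of the ester arm, N3 stands in the middle of the chain of three nitrogens, and N8 is its terminal atom. C5 carries the pyridine ring, and C2 is the carbon that bears a hydrogen. As drawn, no bond breaks on either pairing.

Two pairings are open. On the substituted carbon at terminal nitrogen path, `COC(=O)C[N:9]=[N+:3]=[N-:8].c1cc([C:5]#[CH:2])ccn1>>COC(=O)C[n:9]1[n:3][n:8][c:5](-c2ccncc2)[cH:2]1`, N8-C5 forms and N9-C2 forms. On the substituted carbon at substituted nitrogen path, `COC(=O)C[N:9]=[N+:3]=[N-:8].c1cc([C:5]#[CH:2])ccn1>>COC(=O)C[n:9]1[n:3][n:8][cH:2][c:5]1-c1ccncc1`, N9-C5 forms and N8-C2 forms. Each product holds a five-membered ring. In `COC(=O)C[n:9]1[cH:2][c:5](-c2ccncc2)[n:8][n:3]1` the ring carbon C2 stands between N9 and C5, while in `COC(=O)C[n:9]1[n:3][n:8][cH:2][c:5]1-c1ccncc1` N9 and C5 are bonded directly.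

In what comes, charges are IAO charges and bond orders are Wiberg bond orders in the IAO basis, at B3LYP-D3(BJ)/def2-SVP. How far have the new bonds come when each path reaches its transition state? How high is each barrier? And what tells the two transition states apart?

Follow the substituted carbon at terminal nitrogen path to its transition state. In the optimised structure, N9-C2 stands at 24% of its change in bond order at the transition state of the substituted carbon at terminal nitrogen path, and N8-C5 stands at 19% of its change in bond order.

Then comes the rival pairing, in which the same two carbons have swapped partners. In that structure, N9-C5 stands at 20% of its change in bond order at the transition state of the substituted carbon at substituted nitrogen path, and N8-C2 stands at 25% of its change in bond order.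

Both paths start from the same two molecules, and the two barriers can now be set side by side. Energies are given in electronic energy at ωB97M-V/def2-TZVP//B3LYP-D3(BJ)/def2-SVP in the gas phase, unless something else is named, and a barrier is counted from the separated molecules. In the calculation, the barrier in electronic energy above the separated molecules at ωB97M-V/def2-TZVP//B3LYP-D3(BJ)/def2-SVP in the gas phase on the substituted carbon at substituted nitrogen path, 19.1 kcal/mol, and that on the substituted carbon at terminal nitrogen path, 19.3 kcal/mol, are about the same. Stated as a gap, the barrier in electronic energy above the separated molecules at ωB97M-V/def2-TZVP//B3LYP-D3(BJ)/def2-SVP in the gas phase of the substituted carbon at terminal nitrogen path and that of the substituted carbon at substituted nitrogen path lie 0.2 kcal/mol apart, which counts as about the same. The substituted carbon at substituted nitrogen path and the substituted carbon at terminal nitrogen path lie too close to name a winner.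

What of the two new bonds on the terminal nitrogen path, taken as a pair? At the transition state of the substituted carbon at terminal nitrogen path, N9-C2 and N8-C5 are about equally far along. And where do the saddle points stand between the starting molecules and the products? On that question, the transition state is early in both paths.

Do the charges tell the transition states apart? On the nitrogen atoms that receive the carbons, the two paths are about the same in the charge on N9 and the charge on N8, all at the transition state. The two alkyne carbons are the next place to look. The calculation places -0.18 e on C2 at the transition state of the substituted carbon at terminal nitrogen path and -0.05 e on C5. The rival path shows -0.20 e on C2 at the transition state of the substituted carbon at substituted nitrogen path and 0.00 e on C5.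

What of the products? The two rings hold the same atoms and differ in the position of the pyridine ring. The reaction energy in electronic energy between the separate, relaxed molecules of the two sides at ωB97M-V/def2-TZVP//B3LYP-D3(BJ)/def2-SVP in the gas phase on the substituted carbon at terminal nitrogen path, -76.0 kcal/mol, is lower than that on the substituted carbon at substituted nitrogen path, -74.3 kcal/mol.

Each barrier can also be taken with the method that gave the geometries. There, the barrier in electronic energy above the separated molecules at B3LYP-D3(BJ)/def2-SVP in the gas phase on the substituted carbon at terminal nitrogen path, 14.0 kcal/mol, is higher than that on the substituted carbon at substituted nitrogen path, 11.8 kcal/mol.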